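Problem. Take the reaction `C[C:6](=[CH:9]N)[CH3:2].C=[C:3]=[O:1]>>C=[C:3]([OH:1])[CH:9](N)[C:6](C)=[CH2:2]`, in which `CC(C)=CN` and `C=C=O` give the single product `C=C(C)C(N)C(=C)O`. How high is the barrier, and what is the reaction energy? The RGD1 data set reports no path followed from this saddle point at a DFT level; it assigned the saddle point to this reaction with a trained classifier. The saddle point and the energies are the set's: electronic energies at B3LYP-D3/TZVP in the gas phase, each side as the set optimised it, each molecule on its own. Ours, at B3LYP-D3(BJ)/def2-SVP on the set's geometries, are the bond orders (Wiberg, IAO basis) and the IAO charges.

Solution. What has to be known at the outset is which bonds change, and the drawn structures say it. C9-C3 forms and O1-H2 forms, while C2-H2 breaks. C9-C6 drops to a single bond, C6-C2 rises to a double bond, and C3-O1 drops to a single bond. The reacting atoms H2, C2, C6, C9, C3 and O1 make a ring of six at the transition state.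

What would one say without a computer? The forecaster reasoned that the amino group pushes electron density onto C9 (a mistake, since in this enamine it goes to the far carbon, C6) and that the ketene carbon C3 is electrophilic. From that mistaken view of C9, it reasoned that this push and pull make the two reactants well matched, so the barrier should be eased against that of a plain alkene. The forecaster thought that the hydrogen transfer would be only part done at the saddle point. H2 was therefore expected to sit on a stretched bond to C2, with a long contact to O1.

How high is the climb? The calculation gives a 27.8 kcal/mol barrier above the separate reactants. The blind forecast of 21.0 kcal/mol for the barrier was 6.8 kcal/mol too low.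

Where does H2 sit? The optimised saddle point has C2-H2 at 1.26 Å at the transition state and O1-H2 at 1.45 Å. On the breaking bond, the forecast of 1.24 Å for C2-H2 was 0.02 Å too short, which counts as a hit. For the contact to oxygen: the forecast of 1.42 Å for O1-H2 was 0.03 Å too short, which counts as a hit.

How do the three forming and breaking bonds compare? C9-C3 has made 72% of its change in bond order, and C2-H2 has made 41% of its change in bond order. O1-H2 has made 35% of its change in bond order.

What remains is the energy balance. The computed result is a reaction energy of -5.2 kcal/mol. The way back has a 33.1 kcal/mol reverse barrier above the product.

Answer: a barrier of 27.8 kcal/mol above the separate reactants at B3LYP-D3/TZVP; a reaction energy of -5.2 kcal/mol at B3LYP-D3/TZVP.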